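The bonds to be made in `[CH:2]#[N+:9][CH2-:5].C[C:8](C)=[CH:1]C#N>>C[C:8]1(C)[CH2:5][N:9]=[CH:2][C@@H:1]1C#N` are C2-C1 and C5-C8, and the list of bonds to be broken is empty. As drawn, from left to right, this step is a 1,3-dipolar cycloaddition of a nitrile ylide to an alkene.

The three-atom molecule is a short chain that runs C2, N9, C5. C2 is a terminal carbon with one hydrogen, joined to N9 by a triple bond. N9 carries the formal positive charge and has no hydrogen. C5 is a methylene end, joined to N9 by a single bond as drawn, and it carries the formal negative charge. The two outer atoms of the chain, C2 and C5, are the ones that take up new bonds, and N9 gains no new neighbour.

The other molecule is an open-chain alkene with its double bond between C1 and C8. C8 carries two methyl groups and has no hydrogen. C1 carries one hydrogen and a cyano group. The methyl groups and the cyano group stay as they are in the drawn change.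

The drawn product settles which end goes where. C2 pairs with C1, the carbon with the cyano group, and C5 pairs with C8, the carbon with the two methyl groups. C1-C8 drops to a single bond.

What is new in the product is a ring of five atoms, made up of C8, C5, N9, C2 and C1, with a carbon-nitrogen double bond between N9 and C2 and formal charges on none of its atoms. C2 keeps its hydrogen, C5 is now a ring methylene, C8 is a quaternary carbon with its two methyl groups, and C1 is a stereocentre, drawn with a defined configuration, bearing the hydrogen and the cyano group.

B3LYP-D3(BJ)/def2-SVP for energies, geometries and harmonic frequencies alike, ideal gases at 298.15 K and 1 atm each; in this class two molecules meet at the saddle point, and barriers count from the separated molecules. Added here are the changes in zero-point energy and thermal enthalpy and the entropy term, which is minus the temperature times the change in entropy. In electronic energy 6.0 kcal/mol, in free energy 19.8 kcal/mol: this reaction's correction comes to +13.8 kcal/mol. Two molecules become one unit at the saddle point, so free motion turns into vibration: the entropy term alone comes to +13.0 kcal/mol. Four in five of 104 counted reactions of the class show a correction from +12.6 kcal/mol to +13.8 kcal/mol, median +13.2 kcal/mol; here it lies at the upper end of that range. For a further reaction of the class: its electronic barrier plus 13.2 kcal/mol, margin 0.6 kcal/mol: enough in at least four of five counted reactions. For this reaction the sum is 19.2 kcal/mol, the computed barrier 19.8 kcal/mol: a gap of 0.6 kcal/mol, inside the margin.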